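Let us put the step on the board: `[CH2:6]([O:7][c:1]1c2c([C@@H](CC(O2)=O)c2ccc(OC)cc2)c[c:5]([cH:8]1)O)[CH:3]=[CH2:4]>>[CH:3](=[CH2:6])[CH2:4][C@H:8]1[C:5](O)=CC2=C(OC(=O)C[C@H]2c2ccc(OC)cc2)[C:1]1=[O:7]`.

Let us look at the ring carbons. C1 carries the ether oxygen O7, and O7 carries the allyl chain: methylene C6, then C3 and the terminal C4, joined by a double bond. C8, next to C1, bears one hydrogen. On the other side of C8 stands C5 with a hydroxyl group. The remaining ring neighbour of C1 carries the ring oxygen of the lactone, and the methoxyphenyl group sits on a carbon of the lactone ring.

What happens here is a Claisen rearrangement of an allyl aryl ether.

As drawn, C4-C8 forms and C6-O7 breaks. In the product, O7-C1 becomes double, C3-C6 becomes double, and C4-C3 becomes single. C1-C8 and C8-C5 drop to single bonds, and C8 carries both its hydrogen and the allyl chain.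

What should we anticipate from these structures? The forecaster reasoned that the loss of the ring's aromatic character would push the barrier up. It thought the hydroxyl group on C5 would make C8 more nucleophilic and would bring the barrier down slightly. The forecaster judged that the lactone oxygen would be a weaker donor, since its lone pair would be shared with the carbonyl. The forecaster assumed the lactone ring and the methoxyphenyl group would be too remote to matter much. The forecaster pictured a saddle point with cleavage of C6-O7 well advanced. The forming C4-C8 bond should stay the longer of the two, because the ring should resist bonding until much of that cleavage had occurred.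

Now the geometry. Our two outer structures give us C6-O7 measuring 1.44 Å at the reactant end of the path and C4-C8 measuring 1.56 Å at the path's end. The saddle point shows C4-C8 at 2.13 Å and C6-O7 at 2.02 Å at the transition state. The guess of 2.33 Å for C4-C8 lay 0.20 Å too long. As for the bond being cleaved, the guess of 2.15 Å for C6-O7 lay 0.13 Å too long.

Turning to how far each bond has changed, bond orders are Wiberg's, taken from GFN2-xTB. The two bonds that form and break carry C4-C8 with a bond order of 0.36 in the transition state and C6-O7 with a bond order of 0.35. Around C1 and C8 we find C1-C8 with a bond order of 1.21, C8-C5 with a bond order of 1.21 and O7-C1 with a bond order of 1.42. The allyl chain shows C3-C6 with a bond order of 1.46 and C4-C3 with a bond order of 1.47.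

How high is the step?

Both energies and geometries rest on the neural network potential OrbMol v2.

Counting starts at the path's first minimum, with gas-phase electronic energy, unless said otherwise.

The climb comes out as a barrier of 35.6 kcal/mol. The blind forecast of 35.0 kcal/mol for the barrier proved 0.6 kcal/mol too low. On the product side we come to a reaction energy of 6.4 kcal/mol, from one end of the path to the other. The path began from one starting conformer. The potential aims to copy ωB97M-V in def2-TZVPD. The energy of the saddle point was lowered by three tenths of a kcal/mol, a shift fitted to DFT on like steps.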